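Bonds to make in `C[c:4]1[n:1][cH:8][cH:3][n:2][n:9]1.N#CC[CH:10]=[CH2:11]>>C[C@:4]12[N:1]=[CH:8][C@H:3]([N:2]=[N:9]1)[CH2:11][C@@H:10]2CC#N`: C4-C10 and C3-C11. Bonds to break outright: none, so the rest of the bookkeeping is bond order.

Partners first. `C[c:4]1[n:1][cH:8][cH:3][n:2][n:9]1` is a six-membered ring of three carbons and three nitrogens, running C4, N1, C8, C3, N2, N9 and back to C4. C4 carries the methyl group; C8 and C3 each carry a hydrogen. C4 and C3 stand opposite each other across the ring, with N1 and C8 on one side and N9 and N2 on the other. `[CH2:11]=[CH:10]CC#N` is a terminal alkene: C11 is the methylene end, C10 carries one hydrogen, and a methylene links C10 to the cyano group.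

Now the pairing. As drawn, C4 bonds to C10 and C3 bonds to C11, which puts the methyl group and the cyanomethyl arm on neighbouring carbons of `C[C@@:4]12[N:1]=[CH:8][C@@H:3]([CH2:11][C@@H:10]1CC#N)[N:2]=[N:9]2`. C4 and C3 become the bridgeheads of a bicyclic product with three two-atom bridges: N1 and C8, N9 and N2, C10 and C11. Any two bridges plus C4 and C3 make a six-membered ring.

Ring bonds next. N9-N2 rises to a double bond. N1-C8 rises to a double bond. C4-N9, C4-N1, N2-C3 and C8-C3 each drop to a single bond. C10-C11 drops to a single bond too. C4 and C3 end up with four single bonds each, and C4, C3 and C10 are stereocentres in the product as drawn. No hydrogen moves, and nothing leaves: every atom of both partners is still there in the product. The methyl group and the cyano group stand outside the list of changing bonds.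

Energies are electronic, at B3LYP-D3(BJ)/def2-SVP; the barrier is counted from the complex of the two partners; each number in a solvent rests on single points at the gas-phase geometries and is set against the gas phase; 0.5 kcal/mol or less counts as about the same.

The calculation gives this step a barrier of 23.7 kcal/mol in the gas phase.

One methylene still separates the cyano group from C10 in the product.

The conductor-like model lowers the barrier by 1.2 kcal/mol in acetonitrile and lowers it by 0.6 kcal/mol in toluene.

C11 stays a methylene in the product, now bonded to C3 and C10.

SMD lowers the barrier by 0.8 kcal/mol in acetonitrile and raises it by 0.5 kcal/mol in toluene: the second counts as about the same as in the gas phase.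

The two continuum models part most for toluene: SMD gives a barrier 1.1 kcal/mol higher than the conductor-like model.

By charge is meant the IAO charge.

The labelled atoms are the six ring atoms C4, N1, C8, C3, N2 and N9 of `C[c:4]1[n:1][cH:8][cH:3][n:2][n:9]1` and the alkene carbons C10 and C11 of `[CH2:11]=[CH:10]CC#N`; at them C4-C10 and C3-C11 form, and all six ring bonds and C10-C11 change order.

Signs aside, the labelled atoms bear about as much charge at the transition state as at the reactant end of the path.

In every 100 steps computed alike whose labelled atoms bear about as much charge, signs aside, at the transition state, acetonitrile in the conductor-like model lowers the barrier in 51, raises it in 16 and leaves it about the same in 33: this step belongs to the 51 with the lower barrier; in SMD acetonitrile lowers this step's barrier.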